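I start with the two molecules as drawn. The imine `[H]/[N:4]=[CH:9]\C` has N4 doubly bonded to C9. N4 carries a hydrogen; C9 carries a hydrogen and a methyl group. The other partner is `C[C:2](=O)[C:5](N)=O`. Here C2 is a ketone carbon with a methyl group, and it is bonded directly to C5, the carbon of a primary amide. Two carbonyl carbons sit side by side.

Now the product, `C[C:2](=O)[NH:4][C@@H:9](C)[C:5](N)=O`. C2 is attached to N4, and C5 is attached to C9. I read the changes off one by one. C2-N4 forms. C5-C9 forms. C5-C2 breaks. C9-N4 drops to a single bond. The imine has been inserted between the two carbonyl carbons, and C9 has become a stereocentre.

At the saddle point the reacting atoms C2, N4, C9 and C5 form a ring of four atoms. The saddle point and the minima on both sides were optimised at B3LYP-D3(BJ)/def2-SVP. The other levels are single points on those geometries.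

My questions are plain. How high is the barrier at the level of the geometries? What do the other levels give for this same saddle point? By how much does each one differ from the first?

I fix the convention now: unless something else is named, an energy here is an electronic energy at B3LYP-D3(BJ)/def2-SVP in the gas phase, and a barrier is counted from the separated molecules.

I take the barriers in the order of the levels: on the geometries optimised at B3LYP-D3(BJ)/def2-SVP, the saddle point's and those of the minima on both sides, the barrier in electronic energy above the separated molecules in the gas phase comes to 46.9 kcal/mol at B3LYP-D3(BJ)/def2-SVP, 52.3 kcal/mol at M06-2X/def2-TZVP and 52.9 kcal/mol at ωB97M-V/def2-TZVP.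

Next I turn to the differences, in the same order. For the second level, set against B3LYP-D3(BJ)/def2-SVP, M06-2X/def2-TZVP//B3LYP-D3(BJ)/def2-SVP raises the barrier, counted from the separated molecules, by 5.4 kcal/mol, both in electronic energy in the gas phase. For the third level, set against B3LYP-D3(BJ)/def2-SVP, ωB97M-V/def2-TZVP//B3LYP-D3(BJ)/def2-SVP raises the barrier, counted from the separated molecules, by 6.0 kcal/mol, both in electronic energy in the gas phase.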